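What could the forecaster see, and what could it not? It saw the structures and the bonds that change, and it saw no number from the calculation. The reaction as drawn is `C[C@]12CCC(=O)C=C1CCC[C@H]2[C@H](c1csc2ccccc12)[OH:5].CC(C)[C:8](=O)[n+:4]1ccc(N2CCCC2)cc1.CC(C)C(=O)[O-:9]>>CC(C)[C:8](=O)[O:5][C@@H](c1csc2ccccc12)[C@@H]1CCCC2=CC(=O)CC[C@@]21C.CC(C)C(=O)[OH:9].c1c[n:4]ccc1N1CCCC1`. The drawing shows an acyl transfer from an acyl pyridinium ion to an alcohol, with a carboxylate taking the proton.

What can anyone read off this drawing? The substrate carries the hydroxyl group O5-H5. In the isobutyryl pyrrolidinopyridinium, the carbonyl carbon C8 is bound to the ring nitrogen N4, which bears the formal positive charge. The isobutyrate bears its formal negative charge on O9. Two bonds form, O5-C8 and H5-O9, and two break, C8-N4 and O5-H5.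

How high should the barrier be? The forecaster reasoned that the reactants would lie as a tight ion pair in the gas phase. It expected the isobutyrate to be well stabilised on the cation. The forecaster thought that the pyrrolidino group would make C8 less electrophilic and the leaving group reluctant. It reasoned that the branching next to C8 and the flanked carbinol carbon would raise the barrier. Against this, it expected the electrostatic attraction to persist and charge neutralisation to drive the step strongly downhill. The forecaster also thought that the base would deliver a highly activated nucleophile. The forecaster concluded with one figure for the barrier.

Where should the proton stand? An alkoxide-like O5 should be more basic than a carboxylate and should hold H5 back. The forecaster reasoned that O5 could release H5 only as it bonded to C8, and that the charged O9 would pull strongly in the gas phase. The forecaster concluded that H5 would be shared between O5 and O9 and would sit closer to O9. It concluded with one length for H5-O9 and one for O5-H5.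

Each of these claims needs a number before it can be judged. The origin of energies and coordinates is OrbMol v2, which is a neural network potential. The potential approximates ωB97M-V with def2-TZVPD. Electronic energies were corrected by a small network taught on like steps at the potential's target DFT level. Gas-phase electronic energy is meant, measured from the starting minimum; at the reactant end the molecules lie together as a single complex.

How high does the barrier lie, then? The step faces an 11.8 kcal/mol barrier. The blind guess of 12.0 kcal/mol for the barrier turned out 0.2 kcal/mol too high. A single conformer and arrangement of the partners was followed, and a lower one is not ruled out.

How far apart do the two sides lie in energy? The step comes with a -11.1 kcal/mol reaction energy from start to end of the path, with the products together as one complex.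

What has to be known next is the geometry at the transition state, bond by bond. The bond orders are of Wiberg's kind, from GFN2-xTB.

What surrounds C8? The product side shows O5-C8 of length 1.35 Å at the product end, and the transition state shows O5-C8 measuring 1.90 Å at the saddle. On the nitrogen side, the reactant shows C8-N4 of length 1.47 Å at the reactant end, and the transition state shows C8-N4 measuring 1.54 Å in the transition state. The saddle point carries an O5-C8 bond order of 0.39 and a C8-N4 bond order of 0.79.

And what surrounds the proton? Around H5, the saddle point carries an O5-H5 bond order of 0.25 and an H5-O9 bond order of 0.58.

Do the lengths answer the same question? The reactant shows an O5-H5 distance of 1.00 Å at the reactant end of the path, and the transition state shows O5-H5 measuring 1.35 Å at the saddle point. The guess of 1.28 Å for O5-H5 turned out 0.07 Å too short.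

One length remains to be checked, on the side of O9. The product side shows H5-O9 at 0.98 Å at the path's end, and the transition state shows H5-O9 measuring 1.10 Å at the saddle. The forecast of 1.15 Å for H5-O9 turned out 0.05 Å too long. The electronic energies contain no zero-point energy, while a hydrogen moves in this step. The path ends with the pyridine off the carbon, and a shallow adduct in between cannot be ruled out at the reference level.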